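Two bonds have to be made in `C1C[N+:3]([O-:8])=[CH:6]C1.CC(=O)[N:1]=[C:9]=S>>CC(=O)[N:1]1[O:8][N:3]2CCC[C@H:6]2[C:9]1=S`: C6-C9 forms and O8-N1 forms. Let us go over what stands on the board. On the left we have a five-membered ring whose nitrogen carries a formal plus charge and whose oxygen carries a formal minus charge. In labels, N3 bears O8 and is doubly bonded to C6. On the right we have the acetyl compound. Its N1 carries the acetyl group and is doubly bonded to C9, and C9 in turn is doubly bonded to sulfur. Two drawn double bonds give way as the new bonds appear: C6-N3 drops to a single bond, and C9-N1 drops to a single bond. The sulfur stays on C9, drawn with its double bond on both sides of the arrow. The new ring runs through N1, O8, N3, C6 and C9. The drawn product holds two five-membered rings that share one bond. The transition state that we follow has the exo shape.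

As drawn, from left to right, this step is a 1,3-dipolar cycloaddition of a nitrone to an isothiocyanate.

This way round at the carbon-nitrogen double bond is one of several ways in which these two partners could add: at either double bond of the isothiocyanate group, and either way round at each; calculation alone does not settle which way such partners take in an experiment.

Now we walk along the path from the reactant end. Here the level is B3LYP-D3(BJ)/def2-SVP in the gas phase, energies are told in electronic energy and a barrier is measured from the complex of the two partners, save where something else is named. Bond orders are Wiberg bond orders in the IAO basis.

Our eyes go to C6-C9 and O8-N1: the point at 49% of the stretch of the path in which the bonds change has an electronic energy at B3LYP-D3(BJ)/def2-SVP in the gas phase of 30.0 kcal/mol above the complex of the two partners, with 1.77 Å for C6-C9 (bond order 0.65), 2.24 Å for O8-N1 (0.18).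

Do C6-C9 and O8-N1 change at the same moment, or one after the other? Along the path O8-N1 lags behind C6-C9. We can put marks on the board for each of them: C6-C9 is half changed at 38% of the stretch of the path in which the bonds change, and O8-N1 is half changed at 74% of that stretch. Along the path the bonds change in one stage.

Where does the transition state lie? 70% of the stretch of the path in which the bonds change lies before the transition state. How far have the bond changes come at that saddle point? Judged by how far the bond changes have come at the transition state, 66% on average (under 40% early, over 60% late), the transition state is late; the per cent of the stretch says where it lies on the way, which is another measure. And which of the two new bonds has come further there? At the transition state, O8-N1 is less advanced than C6-C9.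

How high does this saddle point stand? For this structure the calculation finds a barrier that comes to 31.7 kcal/mol above the complex of the two partners, in electronic energy at B3LYP-D3(BJ)/def2-SVP in the gas phase. Beside it we write a barrier that comes to 35.1 kcal/mol above the complex of the two partners, in electronic energy at ωB97M-V/def2-TZVP//B3LYP-D3(BJ)/def2-SVP in the gas phase.

We look once more at C6-C9 and O8-N1: the point at 100% of the stretch of the path in which the bonds change has an electronic energy at B3LYP-D3(BJ)/def2-SVP in the gas phase of 27.1 kcal/mol above the complex of the two partners, with 1.55 Å for C6-C9 (bond order 0.93), 1.55 Å for O8-N1 (0.82). Across the whole step the calculation has a reaction energy of 25.2 kcal/mol between the minima at the two ends of the path, in electronic energy at B3LYP-D3(BJ)/def2-SVP in the gas phase.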